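`C=[C:5](C)[CH:4](O)[CH2:3][NH:7]N`

Three bonds carry this reaction: N7-C5 forms, C4-C5 breaks and C3-N7 breaks. A fourth, C4-C3, is drawn single in the starting molecule and rises to a double bond in one of the products. The starting molecule is `C=[C:5](C)[CH:4](O)[CH2:3][NH:7]N`. In it C5 is the inner carbon of a propenyl group and also bears a methyl group. C5 is bonded to C4, the carbon that carries the hydroxyl group. C4 is bonded to the methylene carbon C3, and C3 is bonded to N7, the inner nitrogen of a hydrazine unit whose other nitrogen is terminal. The chain C5, C4, C3, N7 is therefore unbroken in the reactant, and its two ends are the atoms that have to meet. Joining them makes the reacting atoms a ring of four atoms at the transition state. Cutting the two bonds on opposite sides of that ring leaves two fragments. One is `O[CH:4]=[CH2:3]`, which keeps C4, C3 and the hydroxyl group. The other is `C=[C:5](C)[NH:7]N`, in which the hydrazine nitrogen N7 now stands on C5 in place of C4. As a whole the step is written `C=[C:5](C)[CH:4](O)[CH2:3][NH:7]N>>O[CH:4]=[CH2:3].C=[C:5](C)[NH:7]N`.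

Several questions are open. Do the three bonds change at one time or in a sequence? Where along the path does the transition state lie? How high is the barrier, and does the path hold one stage or several?

Two conventions are needed to follow the path. For the energies, the level is B3LYP-D3(BJ)/def2-SVP in the gas phase and the energies are given in electronic energy, unless something else is named; a barrier is counted from the minimum at the reactant end of the path. For the bonding, the bond orders are of Wiberg's kind, in the IAO basis and the charges are IAO charges.

The place to begin looking is the contact between the two chain ends, N7 and C5, set beside the two bonds that are to be given up. In the computed path, 25% into the stretch of the path in which the bonds change, the electronic energy at B3LYP-D3(BJ)/def2-SVP in the gas phase stands at 54.1 kcal/mol above the minimum at the reactant end of the path; N7-C5 is 1.76 Å long (bond order 0.50), C4-C5 is 1.59 Å long (0.90), C3-N7 is 1.49 Å long (0.95).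

Which of these bonds moves when is then the question of sequence. On the new bond and the carbon-carbon bond, along the path N7-C5 changes before C4-C5. On the new bond and the old bond at nitrogen, along the path C3-N7 lags behind N7-C5. As to the form of the profile, the path runs in one stage.

Next comes the location of the saddle point within the stretch of bond change. The calculation finds that the transition state comes at 59% of the stretch of the path in which the bonds change. The top of the profile corresponds to a barrier in electronic energy above the minimum at the reactant end of the path at B3LYP-D3(BJ)/def2-SVP in the gas phase that comes to 72.2 kcal/mol. A single-point energy on the same geometries yields a barrier in electronic energy above the minimum at the reactant end of the path at ωB97M-V/def2-TZVP//B3LYP-D3(BJ)/def2-SVP in the gas phase that comes to 77.4 kcal/mol.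

What remains to inspect is the product end, where the two fragments are held by their own bonds and the four-atom ring has opened on two sides. The quantities to read there are the length of the nitrogen-carbon bond in the new hydrazine fragment and the separations across the two cut positions. At that end of the path, 99% into the stretch of the path in which the bonds change, the electronic energy at B3LYP-D3(BJ)/def2-SVP in the gas phase stands at 35.2 kcal/mol above the minimum at the reactant end of the path; N7-C5 is 1.42 Å long (bond order 1.05), C4-C5 is 2.54 Å long (0.03), C3-N7 is 2.44 Å long (0.03).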